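How high is the barrier for `CC(C)(C)[C@H:2]1[CH:8]=[C:5](C)[O:1]1>>CC(C)(C)/[CH:2]=[CH:8]\[C:5](C)=[O:1]`, and how far does that number depend on the level of theory?

Start with the bonds, read straight off the two structures. O1-C2 breaks. O1-C5 rises to a double bond. C8-C2 rises to a double bond, and C5-C8 drops to a single bond. The drawn reactant holds a four-membered ring of three carbons and one oxygen, and the drawn product is an open chain. C2 carries the tert-butyl group and C5 the methyl group, and both groups stay on those atoms in the product. As drawn, from left to right, this step is a four-electron ring opening of a 2H-oxete.

The saddle point and the minima on both sides were optimised at B3LYP-D3(BJ)/def2-SVP. Every other level here is a single point on those same structures. That leaves two questions to keep apart. What does going from the geometry's own level to each other level do to the barrier? And what height does each level then give? For all that comes now, barriers are counted from the reactant at its lowest located minimum; unless something else is named they are given in electronic energy, in the gas phase, at B3LYP-D3(BJ)/def2-SVP.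

Take the shifts before the heights, one name after another. In the calculation, in electronic energy in the gas phase, the change from B3LYP-D3(BJ)/def2-SVP to B3LYP/6-31G(d)//B3LYP-D3(BJ)/def2-SVP moves the barrier, counted from the reactant at its lowest located minimum, by 0.1 kcal/mol, which counts as about the same. The next level on that basis set is the one with the dispersion term, and in electronic energy in the gas phase, the change from B3LYP-D3(BJ)/def2-SVP to B3LYP-D3(BJ)/6-31G(d)//B3LYP-D3(BJ)/def2-SVP moves the barrier, counted from the reactant at its lowest located minimum, by 0.9 kcal/mol, which counts as about the same. Another name on the same basis set comes next, and in electronic energy in the gas phase, the change from B3LYP-D3(BJ)/def2-SVP to M06-2X/6-31G(d)//B3LYP-D3(BJ)/def2-SVP raises the barrier, counted from the reactant at its lowest located minimum, by 6.6 kcal/mol. Keep that name and take the other basis set: in electronic energy in the gas phase, the change from B3LYP-D3(BJ)/def2-SVP to M06-2X/def2-TZVP//B3LYP-D3(BJ)/def2-SVP raises the barrier, counted from the reactant at its lowest located minimum, by 5.8 kcal/mol. One name remains, on that same basis set, and in electronic energy in the gas phase, the change from B3LYP-D3(BJ)/def2-SVP to ωB97M-V/def2-TZVP//B3LYP-D3(BJ)/def2-SVP raises the barrier, counted from the reactant at its lowest located minimum, by 3.0 kcal/mol.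

So how high is the barrier at each level? Keeping the structures of the saddle point and of the minima on both sides as B3LYP-D3(BJ)/def2-SVP gave them, the barrier in electronic energy above the reactant at its lowest located minimum in the gas phase is 28.5 kcal/mol at B3LYP-D3(BJ)/def2-SVP, 28.5 kcal/mol at B3LYP/6-31G(d), 27.5 kcal/mol at B3LYP-D3(BJ)/6-31G(d), 35.1 kcal/mol at M06-2X/6-31G(d), 34.3 kcal/mol at M06-2X/def2-TZVP and 31.5 kcal/mol at ωB97M-V/def2-TZVP.

Now the reaction energies, in the same order of levels, again on the same structures. The geometry's own level comes first, with a reaction energy in electronic energy between the separate, relaxed molecules of the two sides at B3LYP-D3(BJ)/def2-SVP in the gas phase that comes to -21.9 kcal/mol. The next entry is a reaction energy in electronic energy between the separate, relaxed molecules of the two sides at B3LYP/6-31G(d)//B3LYP-D3(BJ)/def2-SVP in the gas phase that comes to -21.4 kcal/mol. Then comes a reaction energy in electronic energy between the separate, relaxed molecules of the two sides at B3LYP-D3(BJ)/6-31G(d)//B3LYP-D3(BJ)/def2-SVP in the gas phase that comes to -22.0 kcal/mol. The following name brings a reaction energy in electronic energy between the separate, relaxed molecules of the two sides at M06-2X/6-31G(d)//B3LYP-D3(BJ)/def2-SVP in the gas phase that comes to -17.0 kcal/mol. Its partner on the other basis set brings a reaction energy in electronic energy between the separate, relaxed molecules of the two sides at M06-2X/def2-TZVP//B3LYP-D3(BJ)/def2-SVP in the gas phase that comes to -16.9 kcal/mol. The final name brings a reaction energy in electronic energy between the separate, relaxed molecules of the two sides at ωB97M-V/def2-TZVP//B3LYP-D3(BJ)/def2-SVP in the gas phase that comes to -17.3 kcal/mol.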